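The ring of reacting atoms at the saddle point of `C[CH:3]=[C:5](O)O.C/[N:8]=[CH:9]\C>>C[N:8]1[C:5](O)(O)[CH:3](C)[CH:9]1C` has four members: C3, C5, N8 and C9. On the left stand two molecules. In `C[CH:3]=[C:5](O)O`, C5 bears two hydroxyl groups and is double-bonded to C3, which carries a methyl group. In `C/[CH:9]=[N:8]\C`, N8 is double-bonded to C9, and each of these two atoms carries a methyl group. The drawn product `C[CH:9]1[CH:3](C)[C:5](O)(O)[N:8]1C` is a four-membered ring of N8, C5, C3 and C9. To reach it, C9-C3 forms as a new bond and N8-C5 forms as a new bond. C5-C3 drops to a single bond. C9-N8 drops to a single bond.

The saddle point and the minima on both sides were optimised at B3LYP-D3(BJ)/def2-SVP, and every other level here is a single point on those geometries. How high does the saddle point stand above the separated molecules, and how far does that number differ from level to level? Unless something else is named, an energy here is an electronic energy at B3LYP-D3(BJ)/def2-SVP in the gas phase, and a barrier is counted from the separated molecules. Of the two single points, B3LYP/def2-SVP comes first, with the basis set of the geometry's own level. Set against B3LYP-D3(BJ)/def2-SVP, B3LYP/def2-SVP//B3LYP-D3(BJ)/def2-SVP raises the barrier, counted from the separated molecules, by 8.4 kcal/mol, both in electronic energy in the gas phase. ωB97M-V/def2-TZVP is next, with another functional and another basis set. Set against B3LYP-D3(BJ)/def2-SVP, ωB97M-V/def2-TZVP//B3LYP-D3(BJ)/def2-SVP raises the barrier, counted from the separated molecules, by 3.0 kcal/mol, both in electronic energy in the gas phase. For the barriers themselves, in the same order and starting from the geometry's own level, the barrier in electronic energy above the separated molecules in the gas phase, always with the saddle point and the minima on both sides as optimised at B3LYP-D3(BJ)/def2-SVP, comes to 42.6 kcal/mol at B3LYP-D3(BJ)/def2-SVP, 51.0 kcal/mol at B3LYP/def2-SVP and 45.5 kcal/mol at ωB97M-V/def2-TZVP.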